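`C[C:5]#[N+:8][CH-:9]/[C:1](C)=[N:4]/c1ccc([N+](=O)[O-])cc1`

A methyl group sits on C5, a second methyl group sits on C1, a phenyl ring with a nitro group para to the nitrogen sits on N4, and C9 carries one hydrogen, in the reaction drawn as `C[C:5]#[N+:8][CH-:9]/[C:1](C)=[N:4]/c1ccc([N+](=O)[O-])cc1>>C[c:5]1[n:8][cH:9][c:1](C)[n:4]1-c1ccc([N+](=O)[O-])cc1`. The reactant is an open chain of five atoms running C5, N8, C9, C1, N4, with the methyl groups and the aryl ring as its branches. C5 is triply bonded to N8, and N8 carries a formal positive charge. C9 is singly bonded to N8 and carries a formal negative charge, so the two formal charges stand on neighbouring atoms. C9 is singly bonded to C1, and C1 is doubly bonded to N4, an imine nitrogen with two neighbours and no formal charge. The two ends of the chain are C5 and N4, and the product joins them. The product as drawn holds a five-membered ring of three carbons and two nitrogens, an imidazole. Reactant and product have the same atoms, so the step is an isomerisation of one molecule: nothing leaves and nothing adds. C5-N4 forms, and it is the one new bond of the step. With that bond in place, C5 stands between N4 and N8, and C1 stands between N4 and C9. Both methyl-bearing carbons are then neighbours of N4, one on each side of the aryl-bearing nitrogen. C9 keeps its hydrogen, so no hydrogen moves. The formal charges on N8 and C9 are absent from the product as drawn, and the nitro group is drawn alike on both sides.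

Energies are electronic, at B3LYP-D3(BJ)/def2-SVP; the barrier is counted from the minimum at the reactant end of the path; each number in a solvent rests on single points at the gas-phase geometries and is set against the gas phase; 0.5 kcal/mol or less counts as about the same. The calculation finds a barrier of 1.2 kcal/mol in the gas phase for this closure. Acetonitrile raises the barrier by 0.9 kcal/mol in the conductor-like model and raises it by 0.9 kcal/mol in SMD. N4 carries the aryl ring at both ends of the step. Toluene raises the barrier by 0.5 kcal/mol in the conductor-like model and raises it by 0.5 kcal/mol in SMD: both count as about the same as in the gas phase. Acetonitrile and toluene leave the barrier about where the other does, 0.4 kcal/mol apart, both in the conductor-like model. The charges are IAO charges. The labelled atoms are C5, N8, C9, C1 and N4, the five atoms of the chain as drawn: at them C5-N4 forms, C5-N8 drops from a triple to a double bond, C9-C1 rises to a double bond and C1-N4 drops to a single bond. The labelled atoms bear about as much charge, whatever its sign, at the transition state as at the reactant end of the path. Of every 100 steps computed alike whose labelled atoms bear about as much charge, signs aside, at the transition state, acetonitrile in the conductor-like model lowers the barrier in 46, leaves it about the same in 36 and raises it in 18: this step is one of the 18 with the higher barrier; in SMD acetonitrile raises this step's barrier.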